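Note to self, the reaction to keep: `C=CC[N+:4](=[CH2:1])[O-:8].CS[C:7]#[CH:2]>>C=CC[N:4]1[CH2:1][C:7](SC)=[CH:2][O:8]1`.

As drawn, from left to right, this step is a 1,3-dipolar cycloaddition of a nitrone to an alkyne.

Two bonds have to be made, C1-C7 and O8-C2, and no atom leaves either partner. Two others change in order as drawn: C1-N4 drops to a single bond, and C7-C2, the triple bond of the alkyne, ends as a double bond. N4-O8 is drawn single on both sides.

Now the nitrone. N4 carries the formal positive charge and three substituents: O8, which carries the formal negative charge; C1, an unsubstituted methylene end joined to N4 by the double bond; and an allyl group, attached through its methylene carbon. The carbon-carbon double bond at the far end of that allyl group is drawn the same on both sides and stands outside the reacting atoms.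

Now the alkyne. It is terminal: C7 bears the sulfur of a methylthio group and C2 bears one hydrogen. The two alkyne carbons are therefore different, and the drawing pairs them off: C1 goes to the sulfur-bearing C7, O8 to the hydrogen-bearing C2. At the saddle point the reacting atoms C1, N4, O8, C2 and C7 form a ring of five atoms.

The product is a neutral five-membered ring of three carbons, one nitrogen and one oxygen, with the formal charges gone. C1 is now a ring methylene between N4 and C7, the allyl group stays on N4, and the ring double bond runs from C7, with its methylthio group, to C2, which bears its hydrogen and the new bond to O8.

Both barriers count from the separated molecules, at B3LYP-D3(BJ)/def2-SVP in the gas phase, with geometries and harmonic frequencies of that level; in this class two molecules meet at the saddle point.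

The energy that vibrations keep at absolute zero, the zero-point energy, differs between starting point and saddle point: that difference is added.

In electronic energy 5.6 kcal/mol, with zero-point energy 6.9 kcal/mol: this reaction's correction comes to +1.3 kcal/mol.

203 reactions counted for the class: a median correction of +1.1 kcal/mol, four in five between +0.8 kcal/mol and +1.4 kcal/mol.

A margin of 0.3 kcal/mol around the electronic barrier plus 1.1 kcal/mol took in at least four in five of these reactions: keep it for a further reaction.

Here: 6.7 kcal/mol by the sum, 6.9 kcal/mol by the calculation: 0.2 kcal/mol apart, inside the margin.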